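Bonds to make and break, with labels as in `CC[N+:3](=[CH2:9])[C-:2](C#N)[C:8](COC)=[O:6]>>CC[N:3]1[CH2:9][O:6][C:8](COC)=[C:2]1C#N`. C9-O6 is the one new bond, and it closes the ring. N3-C9 drops to a single bond. C8-O6 drops to a single bond. C2-C8 rises to a double bond.

Reading the left side: N3 carries the formal plus charge, an ethyl group and the methylene carbon C9. C2 carries the formal minus charge and the cyano group, and it is bonded to N3 and C8. C8 carries the methoxymethyl group and the carbonyl oxygen O6. On the right side no formal charge remains. N3, C9, O6, C8 and C2 make up a five-membered ring, with the ethyl group still on N3, the cyano group still on C2 and the methoxymethyl group still on C8.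

The step drawn here, read from left to right, is a ring closure of an acyl azomethine ylide to a 4-oxazoline.

Open points for these notes: how high is the barrier to closing C9-O6, what is the reaction energy, and how far do both numbers differ from level to level? The saddle point and the minima on both sides were optimised at B3LYP-D3(BJ)/def2-SVP, and those structures stay in place for everything below. Here the level is B3LYP-D3(BJ)/def2-SVP in the gas phase, energies are told in electronic energy and a barrier is measured from the reactant at its lowest located minimum, save where something else is named.

Getting from the reactant to the saddle point takes a 9.4 kcal/mol barrier in electronic energy above the reactant at its lowest located minimum at B3LYP-D3(BJ)/def2-SVP in the gas phase. For the step as a whole, the calculation has a reaction energy that comes to -2.2 kcal/mol in electronic energy between the reactant and the product, each at its lowest located minimum at B3LYP-D3(BJ)/def2-SVP in the gas phase.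

Every other level below is a single point on those structures. First comes one that keeps the basis set of the optimisation. The ring closure now has a 9.6 kcal/mol barrier in electronic energy above the reactant at its lowest located minimum at B3LYP/def2-SVP//B3LYP-D3(BJ)/def2-SVP in the gas phase. The whole step comes out with a reaction energy that comes to -3.0 kcal/mol in electronic energy between the reactant and the product, each at its lowest located minimum at B3LYP/def2-SVP//B3LYP-D3(BJ)/def2-SVP in the gas phase. Now the shift: set against B3LYP-D3(BJ)/def2-SVP, B3LYP/def2-SVP//B3LYP-D3(BJ)/def2-SVP moves the barrier, counted from the reactant at its lowest located minimum, by 0.2 kcal/mol: the two values count as about the same; both barriers are in electronic energy in the gas phase.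

Next the basis set changes. How far does the barrier shift with that? This single point yields a 9.9 kcal/mol barrier in electronic energy above the reactant at its lowest located minimum at B3LYP-D3(BJ)/def2-TZVP//B3LYP-D3(BJ)/def2-SVP in the gas phase. Reactant to product, there is a reaction energy that comes to -1.5 kcal/mol in electronic energy between the reactant and the product, each at its lowest located minimum at B3LYP-D3(BJ)/def2-TZVP//B3LYP-D3(BJ)/def2-SVP in the gas phase. Against the starting value, set against B3LYP-D3(BJ)/def2-SVP, B3LYP-D3(BJ)/def2-TZVP//B3LYP-D3(BJ)/def2-SVP moves the barrier, counted from the reactant at its lowest located minimum, by 0.5 kcal/mol: the two values count as about the same; both barriers are in electronic energy in the gas phase.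

Last, the basis set of the optimisation returns, now with another functional. Closing the ring here takes an 8.4 kcal/mol barrier in electronic energy above the reactant at its lowest located minimum at ωB97X-D/def2-SVP//B3LYP-D3(BJ)/def2-SVP in the gas phase. For the whole step, this single point has a reaction energy that comes to -7.4 kcal/mol in electronic energy between the reactant and the product, each at its lowest located minimum at ωB97X-D/def2-SVP//B3LYP-D3(BJ)/def2-SVP in the gas phase. And the shift for this one: set against B3LYP-D3(BJ)/def2-SVP, ωB97X-D/def2-SVP//B3LYP-D3(BJ)/def2-SVP moves the barrier, counted from the reactant at its lowest located minimum, by 1.0 kcal/mol: the two values count as about the same; both barriers are in electronic energy in the gas phase.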